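In the anion `C[C:3](=O)[O:2][N-:1][C:5](=[O:6])[CH2:8]c1ccccc1F` the formal negative charge stands on N1, and N1 has two neighbours. One is O2, which is bonded to the acetyl carbonyl carbon C3. The other is the carbonyl carbon C5, which bears O6 and the methylene carbon C8, and C8 in turn carries a benzene ring with a fluorine in the ortho position. The step as drawn is `C[C:3](=O)[O:2][N-:1][C:5](=[O:6])[CH2:8]c1ccccc1F>>C[C:3](=O)[O-:2].Fc1ccccc1[CH2:8][N:1]=[C:5]=[O:6]`. As drawn, from left to right, this step is a Lossen rearrangement of an O-acyl hydroxamate anion to an isocyanate and a carboxylate ion. Reading the two sides against each other, C8-N1 forms, C8-C5 breaks and N1-O2 breaks. C5-N1 rises to a double bond, so C5 ends as the central carbon of the isocyanate, between N1 and O6. O2 leaves with C3 as the carboxylate ion.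

From these structures the forecaster reasoned that the nitrogen lone pair would provide the push. It reasoned that the carboxylate would be an excellent leaving group. The forecaster thought that the benzene ring would ease the shift of C8 by stabilising partial positive character there. The forecaster expected the ortho fluorine to raise the barrier slightly. It expected solvation to stabilise the departing carboxylate charge and lower the barrier. The forecaster reasoned that a fragile nitrogen-oxygen bond would give way to a well-solvated carboxylate and a neutral isocyanate with two strong double bonds. The whole step should therefore run clearly downhill.

How high is the climb? Unless something else is named, an energy here is an electronic energy at ωB97M-V/def2-TZVP on geometries from B3LYP-D3(BJ)/ma-def2-SVP (with p functions on hydrogen) in a conductor-like polarizable continuum model of water, and a barrier is counted from the reactant at its lowest located minimum; the geometries were optimised in that medium too. The step has to cross a barrier of 31.2 kcal/mol in electronic energy above the reactant at its lowest located minimum at ωB97M-V/def2-TZVP//B3LYP-D3(BJ)/ma-def2-SVP (with p functions on hydrogen) in a conductor-like polarizable continuum model of water. The blind forecast of 23.0 kcal/mol for the barrier in electronic energy above the reactant at its lowest located minimum at ωB97M-V/def2-TZVP//B3LYP-D3(BJ)/ma-def2-SVP (with p functions on hydrogen) in a conductor-like polarizable continuum model of water lies 8.2 kcal/mol under the calculated value.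

That figure is the bare electronic one, and other kinds of energy can be quoted for the same saddle point. Zero-point energy is the energy of vibration that every molecule keeps even in its lowest vibrational state. With this term included, the count stands at a barrier of 28.2 kcal/mol in electronic energy with zero-point energy above the reactant at its lowest located minimum at ωB97M-V/def2-TZVP//B3LYP-D3(BJ)/ma-def2-SVP (with p functions on hydrogen) in a conductor-like polarizable continuum model of water. The next kind of energy brings a barrier of 28.9 kcal/mol in enthalpy above the reactant at its lowest located minimum at ωB97M-V/def2-TZVP//B3LYP-D3(BJ)/ma-def2-SVP (with p functions on hydrogen) in a conductor-like polarizable continuum model of water. One further rung on the ladder yields a barrier of 26.8 kcal/mol in free energy (harmonic, 1 atm) above the reactant at its lowest located minimum at ωB97M-V/def2-TZVP//B3LYP-D3(BJ)/ma-def2-SVP (with p functions on hydrogen) in a conductor-like polarizable continuum model of water. A different handling of the soft vibrations leads to a barrier of 27.3 kcal/mol in free energy (low modes after Grimme, 1 atm) above the reactant at its lowest located minimum at ωB97M-V/def2-TZVP//B3LYP-D3(BJ)/ma-def2-SVP (with p functions on hydrogen) in a conductor-like polarizable continuum model of water. Under the other standard state the harmonic count comes to a barrier of 26.8 kcal/mol in free energy (harmonic, 1 M) above the reactant at its lowest located minimum at ωB97M-V/def2-TZVP//B3LYP-D3(BJ)/ma-def2-SVP (with p functions on hydrogen) in a conductor-like polarizable continuum model of water. The same change of standard state, applied to the second handling of the soft vibrations, yields a barrier of 27.3 kcal/mol in free energy (low modes after Grimme, 1 M) above the reactant at its lowest located minimum at ωB97M-V/def2-TZVP//B3LYP-D3(BJ)/ma-def2-SVP (with p functions on hydrogen) in a conductor-like polarizable continuum model of water.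

From where is the climb counted? The minimum at the reactant end of the path is a starting point of its own, and from it the calculation has a barrier of 31.2 kcal/mol in electronic energy above the minimum at the reactant end of the path at ωB97M-V/def2-TZVP//B3LYP-D3(BJ)/ma-def2-SVP (with p functions on hydrogen) in a conductor-like polarizable continuum model of water.

Beyond the saddle point the path runs on to the two products. The step has a reaction energy in electronic energy between the minima at the two ends of the path at ωB97M-V/def2-TZVP//B3LYP-D3(BJ)/ma-def2-SVP (with p functions on hydrogen) in a conductor-like polarizable continuum model of water that comes to -27.1 kcal/mol. The calculation also holds a reaction energy in electronic energy between the minima at the two ends of the path at B3LYP-D3(BJ)/ma-def2-SVP (with p functions on hydrogen) in a conductor-like polarizable continuum model of water that comes to -31.2 kcal/mol. Last comes a reaction energy in electronic energy between the separate, relaxed molecules of the two sides at ωB97M-V/def2-TZVP//B3LYP-D3(BJ)/ma-def2-SVP (with p functions on hydrogen) in a conductor-like polarizable continuum model of water that comes to -23.0 kcal/mol. The blind forecast of -27.0 kcal/mol for the reaction energy in electronic energy between the separate, relaxed molecules of the two sides at ωB97M-V/def2-TZVP//B3LYP-D3(BJ)/ma-def2-SVP (with p functions on hydrogen) in a conductor-like polarizable continuum model of water lies 4.0 kcal/mol under the calculated value.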